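In `FC(F)(F)[C:7]1=[CH:6]CCC1` the trifluoromethyl group sits on C7, an alkene carbon of a cyclopentene ring, and the other alkene carbon, C6, carries one hydrogen. In `CC[C:8]#[N+:1][CH2-:4]` an ethyl group sits on C8, N1 stands in the middle with a formal positive charge, and C4 is a methylene end with a formal negative charge.

The step as drawn is `CC[C:8]#[N+:1][CH2-:4].FC(F)(F)[C:7]1=[CH:6]CCC1>>CC[C:8]1=[N:1][CH2:4][C@H:6]2CCC[C@@:7]12C(F)(F)F`. The step drawn here, read from left to right, is a 1,3-dipolar cycloaddition of a nitrile ylide to an alkene. Two bonds form, C8-C7 and C4-C6, C7-C6 drops to a single bond, and C8-N1 drops from a triple to a double bond.

What should the structures lead one to anticipate? One would expect the ylide to be a very reactive partner. The forecaster reasoned that its occupied frontier orbital would meet the empty orbital of the alkene. It reasoned that the trifluoromethyl group would lower that empty orbital and polarise the double bond. The forecaster expected C4 to seek the carbon remote from that group. The forecaster argued that the trisubstituted alkene and the quaternary centre at C7 would push the barrier up. For the reaction energy the forecaster reasoned that a charge-separated dipole would give way to two carbon-carbon single bonds and a carbon-nitrogen double bond in a ring. It expected the quaternary centre to offset part of that gain.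

How high is the barrier in its barest form? Unless something else is named, an energy here is an electronic energy at ωB97M-V/def2-TZVP on geometries from B3LYP-D3(BJ)/def2-SVP in the gas phase and a barrier is counted from the separated molecules. The calculation yields a 2.2 kcal/mol barrier in electronic energy above the separated molecules at ωB97M-V/def2-TZVP//B3LYP-D3(BJ)/def2-SVP in the gas phase. The blind forecast of 9.0 kcal/mol for the barrier in electronic energy above the separated molecules at ωB97M-V/def2-TZVP//B3LYP-D3(BJ)/def2-SVP in the gas phase came out 6.8 kcal/mol too high.

What happens once vibrations enter? Zero-point energy is the vibrational energy that a molecule keeps even in its lowest state, at a minimum and at a saddle point alike. With that term included, the saddle point stands at a 3.2 kcal/mol barrier in electronic energy with zero-point energy above the separated molecules at ωB97M-V/def2-TZVP//B3LYP-D3(BJ)/def2-SVP in the gas phase.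

And with enthalpy? This kind of energy brings a 2.8 kcal/mol barrier in enthalpy above the separated molecules at ωB97M-V/def2-TZVP//B3LYP-D3(BJ)/def2-SVP in the gas phase. Going from electronic energy to enthalpy at B3LYP-D3(BJ)/def2-SVP in the gas phase moves the barrier, counted from the separated molecules, by 0.6 kcal/mol: the two values count as about the same.

Where does free energy place the saddle point? The harmonic treatment brings a 16.1 kcal/mol barrier in free energy (harmonic, 1 atm) above the separated molecules at ωB97M-V/def2-TZVP//B3LYP-D3(BJ)/def2-SVP in the gas phase. Going from electronic energy to free energy (harmonic, 1 atm) at B3LYP-D3(BJ)/def2-SVP in the gas phase raises the barrier, counted from the separated molecules, by 13.9 kcal/mol.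

What of the low modes? Their treatment after Grimme brings a 16.8 kcal/mol barrier in free energy (low modes after Grimme, 1 atm) above the separated molecules at ωB97M-V/def2-TZVP//B3LYP-D3(BJ)/def2-SVP in the gas phase. Going from electronic energy to free energy (low modes after Grimme, 1 atm) at B3LYP-D3(BJ)/def2-SVP in the gas phase raises the barrier, counted from the separated molecules, by 14.6 kcal/mol.

The standard state is the remaining choice. Here the calculation holds a 14.2 kcal/mol barrier in free energy (harmonic, 1 M) above the separated molecules at ωB97M-V/def2-TZVP//B3LYP-D3(BJ)/def2-SVP in the gas phase beside a 14.9 kcal/mol barrier in free energy (low modes after Grimme, 1 M) above the separated molecules at ωB97M-V/def2-TZVP//B3LYP-D3(BJ)/def2-SVP in the gas phase.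

Where does the step lead? The path closes with a -74.9 kcal/mol reaction energy in electronic energy between the minima at the two ends of the path at ωB97M-V/def2-TZVP//B3LYP-D3(BJ)/def2-SVP in the gas phase. The same minima show a -67.0 kcal/mol reaction energy in electronic energy between the minima at the two ends of the path at B3LYP-D3(BJ)/def2-SVP in the gas phase. The relaxed molecules show a -80.7 kcal/mol reaction energy in electronic energy between the separate, relaxed molecules of the two sides at ωB97M-V/def2-TZVP//B3LYP-D3(BJ)/def2-SVP in the gas phase. The blind forecast of -57.0 kcal/mol for the reaction energy in electronic energy between the separate, relaxed molecules of the two sides at ωB97M-V/def2-TZVP//B3LYP-D3(BJ)/def2-SVP in the gas phase came out 23.7 kcal/mol too high.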